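Notes on this step: `CC(=O)[N-:3][N+:8](C)=[CH2:1].CO[CH:6]=[CH2:4]>>CO[C@@H:6]1[N:3](C(C)=O)[N:8](C)[CH2:1][CH2:4]1`. The step drawn here, read from left to right, is a 1,3-dipolar cycloaddition of an azomethine imine to an alkene.

Bonds to make: C1-C4 and N3-C6, two new bonds between the two molecules. Bonds to break outright: none. C1-N8 drops to a single bond, and C4-C6 drops to a single bond.

The azomethine imine is an open-chain molecule in which N3 and N8 are directly bonded. N8 carries the formal plus charge, a methyl group and the double bond to the methylene carbon C1. N3 carries the formal minus charge and an acetyl group, attached through its carbonyl carbon. The reacting chain of this molecule runs C1, N8, N3, with C1 and N3 at its ends.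

The alkene is methyl vinyl ether. C4 is its terminal methylene carbon, and C6 bears one hydrogen and the methoxy group, attached through oxygen.

The pairing as drawn: C1 bonds to C4, joining the two methylene ends, and N3 bonds to C6, the carbon with the methoxy group. The acetyl, methoxy and methyl groups take no part in the bond changes as drawn.

The product is a neutral, saturated five-membered ring made of C6, N3, N8, C1 and C4, with both formal charges gone. C6 is now a stereocentre, with the configuration as drawn. The transition state of this step has the exo shape.

On geometries from B3LYP-D3(BJ)/def2-SVP throughout: electronic energies in the gas phase, with barriers from the separated molecules. This step's barrier reads 5.4 kcal/mol at B3LYP-D3(BJ)/def2-SVP and 11.7 kcal/mol at ωB97M-V/def2-TZVP, a move by +6.3 kcal/mol. Among the 95 steps of its class computed alike the median move is +5.7 kcal/mol; between +5.0 kcal/mol and +7.1 kcal/mol lie eight of ten: this step lies inside that span. Add the class's median to a barrier at B3LYP-D3(BJ)/def2-SVP: in eight of ten or more of these steps the sum lay within 1.4 kcal/mol of the barrier at ωB97M-V/def2-TZVP; on a next step of the class allow for as much. For this step too the sum came within the allowance: 11.1 kcal/mol, 0.6 kcal/mol from its barrier at ωB97M-V/def2-TZVP; with nothing added the two barriers lie 6.3 kcal/mol apart; this step is one of the 95 steps counted.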